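What can be read off the drawings before any energy is in hand? The two reactants, `CO[C:2]1=[CH:9][CH:7]=[CH:4][C@@H:8]1[SiH3:3]` and `CC(=O)c1ccc([C:2]2=[CH:9][CH:7]=[CH:4][C@@H:8]2[SiH3:3])cc1`, share a five-membered carbon ring with a silyl group on C8. The neighbouring ring carbon C2 carries the group that differs: a methoxy group in one member, a 4-acetylphenyl group in the other. The reaction moves the silyl group from C8 to C2. Si3-C2 forms and Si3-C8 breaks, C8-C4 and C9-C7 rise to double bonds, and C2-C9 and C7-C4 drop to single bonds. So the varied group stands on an atom that gains a bond, at the very spot the silicon must reach.

What should such a group do to the barrier? The forecaster pictured the silicon bridging C8 and C2 at the transition state, with the ring carbons taking on partly anionic character. The forecaster reasoned that the aryl ring with its para acetyl group would accept the negative charge building on C2. The forecaster argued that the methoxy oxygen would stabilize the reactant and that this stabilization would be lost as C2 turned tetrahedral. It also reasoned that an oxygen on a carbon gaining negative character would be destabilizing at the transition state. The forecaster concluded that the 4-acetylphenyl member would have the lower barrier, and it guessed a size for the gap.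

Barriers are counted from the reactant at its lowest located minimum; unless something else is named they are given in electronic energy, in the gas phase, at ωB97M-V/def2-TZVP//B3LYP-D3(BJ)/def2-SVP. As to the ordering of the two members, the blind forecast that the 4-acetylphenyl member would have the lower barrier holds: the barrier in electronic energy above the reactant at its lowest located minimum at ωB97M-V/def2-TZVP//B3LYP-D3(BJ)/def2-SVP in the gas phase for the methoxy member, 19.3 kcal/mol, is higher than that for the 4-acetylphenyl member, 14.5 kcal/mol. The blind forecast of 3.0 kcal/mol for the gap by which the 4-acetylphenyl member would lie below the other, both barriers taken in electronic energy above the reactant at its lowest located minimum at ωB97M-V/def2-TZVP//B3LYP-D3(BJ)/def2-SVP in the gas phase, came out 1.8 kcal/mol too small, which counts as a hit. What, then, is the size of the effect of this one change? The barrier in electronic energy above the reactant at its lowest located minimum at ωB97M-V/def2-TZVP//B3LYP-D3(BJ)/def2-SVP in the gas phase of the 4-acetylphenyl member lies 4.8 kcal/mol below that of the methoxy member.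

What has to be known next is how far each bond has come at the transition state. Bond orders are Wiberg bond orders in the IAO basis, at B3LYP-D3(BJ)/def2-SVP. The varied group stands on C2, the carbon that receives the silicon. How far has Si3-C2 come? Si3-C2 has covered 59% of the way to its product bond order at the transition state of the methoxy member, and Si3-C2 has covered 54% of the way to its product bond order at the transition state of the 4-acetylphenyl member. And the bond at the other end of the silicon's path? The share of its change in bond order that Si3-C8 has made at the transition state of the methoxy member, 61%, is larger than that at the transition state of the 4-acetylphenyl member, 54%. For the pair of bonds, the mean share of their change in bond order that the two forming and breaking bonds have made at the transition state of the methoxy member, 60%, is larger than that at the transition state of the 4-acetylphenyl member, 54%. How evenly do they change? The synchronicity at the transition state of the methoxy member, 0.99, and that at the transition state of the 4-acetylphenyl member, 1.00, are about the same.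

Where does each transition state stand on the way from reactant to product? The transition state of the methoxy member is late, while the transition state of the 4-acetylphenyl member is central. And where does the step end? The reaction energy in electronic energy between the separate, relaxed molecules of the two sides at ωB97M-V/def2-TZVP//B3LYP-D3(BJ)/def2-SVP in the gas phase for the methoxy member, 14.1 kcal/mol, is higher than that for the 4-acetylphenyl member, 5.3 kcal/mol. One check remains: what do the barriers look like at the level used for the geometries? The barrier in electronic energy above the reactant at its lowest located minimum at B3LYP-D3(BJ)/def2-SVP in the gas phase for the 4-acetylphenyl member, 17.3 kcal/mol, is lower than that for the methoxy member, 20.9 kcal/mol.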